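The forecaster reasoned from `CCC/[C:8](C)=[S+:4]/[O-:9].CC(C)[C:2]#[CH:3]>>CCC[C@@:8]1(C)[S:4][O:9][CH:3]=[C:2]1C(C)C` that a three-atom dipole should add across the triple bond and should close a five-membered ring in one kinetic step. The step drawn here, read from left to right, is a 1,3-dipolar cycloaddition of a sulfine (a thiocarbonyl oxide) to an alkyne. Partner A is `CCC/[C:8](C)=[S+:4]/[O-:9]`, which bears S4, C8 and O9, and partner B is `[CH:3]#[C:2]C(C)C`, which bears C2 and C3.

What can be read off the drawing alone? C8 carries a methyl group and a propyl group, and a double bond joins it to S4. S4 in turn carries O9. C2 carries the isopropyl group, and C3 is the terminal carbon with its hydrogen. The new bonds are C8-C2 and O9-C3. C8-S4 drops to a single bond, and C2-C3 ends as the double bond of the ring.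

Which contact should be the tighter one at the transition state? The forecaster expected C8-C2 to be the longer of the two because C8 carries two alkyl groups and C2 the isopropyl group. The forecaster argued that oxygen should be the more electron-rich end of the dipole and that C3 should be the more accessible carbon. It concluded that O9-C3 should be the shorter contact.

How hard should the climb be? The forecaster reasoned that alkynes should be sluggish partners because the linear triple bond must bend. It argued that alkyl groups alone would activate neither partner. It expected the C8-C2 contact to add further cost. The forecaster thought sulfines reasonably reactive, so the barrier should stay short of extreme.

And where on the path should the saddle point sit? The forecaster reasoned that a strongly exothermic step would pull it toward the reactants, but the bending of the alkyne and the pyramidalization at C8 would keep it from being early. The forecaster concluded that the transition state should be central.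

The height of the climb comes first, and any height needs its terms stated. Unless something else is named, an energy here is an electronic energy at ωB97M-V/def2-TZVP on geometries from B3LYP-D3(BJ)/def2-SVP in the gas phase, and a barrier is counted from the complex of the two partners. For this step the calculation gives a barrier of 30.6 kcal/mol in electronic energy above the complex of the two partners at ωB97M-V/def2-TZVP//B3LYP-D3(BJ)/def2-SVP in the gas phase. The blind forecast of 22.0 kcal/mol for the barrier in electronic energy above the complex of the two partners at ωB97M-V/def2-TZVP//B3LYP-D3(BJ)/def2-SVP in the gas phase lies 8.6 kcal/mol under the calculated value.

What does the step give back by its end? The path closes with a -39.2 kcal/mol reaction energy in electronic energy between the minima at the two ends of the path at ωB97M-V/def2-TZVP//B3LYP-D3(BJ)/def2-SVP in the gas phase.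

Does one saddle point connect the two ends? The optimised structure has a single imaginary frequency of 454i cm-1, and the path runs in one stage. Which contact carries the motion in that mode? Of the stretching of the two forming bonds in the imaginary mode, C8-C2 makes up 47%, and of the stretching of the two forming bonds in the imaginary mode, O9-C3 makes up 53%.

Which pair of frontier orbitals stands closest across the two partners? The gap from the HOMO of partner B to the LUMO of partner A at B3LYP-D3(BJ)/def2-SVP, 5.5 eV, is smaller than the gap from the HOMO of partner A to the LUMO of partner B at B3LYP-D3(BJ)/def2-SVP, 7.4 eV.

Now the geometry of the saddle point, one contact at a time. The finished ring has C8-C2 measuring 1.53 Å at the product end of the path, and the saddle point has C8-C2 measuring 2.31 Å at the transition state. The forecast of 2.35 Å for C8-C2 is 0.04 Å longer than the calculated value and counts as a hit. The ring closes on its other side with O9-C3 measuring 1.36 Å at the product end of the path, and the saddle point has O9-C3 measuring 2.05 Å at the transition state. The forecast of 2.02 Å for O9-C3 is 0.03 Å shorter than the calculated value and counts as a hit.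

Lengths are one measure, and a second measure needs its terms defined. The charges are IAO charges and the bond orders are of Wiberg's kind, in the IAO basis, at B3LYP-D3(BJ)/def2-SVP. What do the two new contacts show? The bond order of C8-C2 at the transition state, 0.32, and that of O9-C3, 0.35, are about the same. And the three bonds that give up order? The saddle point has a C8-S4 bond order of 1.30 at the transition state, a C2-C3 bond order of 2.46 and an S4-O9 bond order of 1.12. C8-C2 and O9-C3 are about equally far along at the transition state, with a synchronicity of 0.99 at the transition state. On average the two forming bonds stand at 32% of their change in bond order at the transition state. The blind forecast that the transition state would be central does not hold: this is an early transition state.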